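`C[S@:7](=[O:2])[S:8][CH2:1]c1cc(F)cc(F)c1`

Bonds to sort out: H1-O2 has to be made, and H1-C1 and S8-S7 have to be broken, in `C[S@:7](=[O:2])[S:8][CH2:1]c1cc(F)cc(F)c1>>C[S:7][OH:2].Fc1cc(F)cc([CH:1]=[S:8])c1`. As drawn, from left to right, this step is a syn elimination of a thiosulfinate over five centres, giving a thiocarbonyl compound and a sulfenic acid. Start with the reactant. S7 is the sulfinyl sulfur, drawn with a defined configuration: it carries a methyl group, a double bond to O2 and a single bond to S8. S8 links on to C1, a methylene carbon bearing H1, one further hydrogen and a phenyl ring. That ring has two fluorines, both meta to the ring carbon attached to C1. Now the bonds beyond the three named above: C1-S8 rises to a double bond, and S7-O2 drops to a single bond. H1 passes from C1 to O2, giving the hydroxyl group on S7 in the sulfenic acid. At the saddle point, H1, O2, S7, S8 and C1 make up a ring of five atoms. Barriers are told in electronic energy, at B3LYP-D3(BJ)/def2-SVP; the zero of every barrier is the reactant at its lowest located minimum; nothing was optimised in a solvent model: the gas-phase geometries are kept, and the energy in such a model is computed on them as they are. This step's barrier is 14.9 kcal/mol in the gas phase and 15.0 kcal/mol in a conductor-like polarizable continuum model of toluene: a change of +0.1 kcal/mol. With 96 steps of this class counted, this change of medium moves the barrier by +0.5 kcal/mol in the median; +0.1 kcal/mol to +0.8 kcal/mol covers eight of ten steps; this step is one of the counted; it lies at the lower edge of that span. When a further step of the class is taken up, add 0.5 kcal/mol to its barrier in the gas phase to estimate the one in the conductor-like model of toluene; that estimate has a margin of 0.4 kcal/mol (so far does the span reach from its median); no error of a continuum model is in that margin, only the spread of the shift; at 0.4 kcal/mol the margin is over half of the median's 0.5 kcal/mol: the rule says which way the barrier shifts rather than how far. For the step at hand, 14.9 kcal/mol plus 0.5 kcal/mol gives 15.4 kcal/mol, while the conductor-like model of toluene gives 15.0 kcal/mol; the gap, 0.4 kcal/mol, lies inside the margin; the barrier in the gas phase, left as it is, lies 0.1 kcal/mol from the value computed in the conductor-like model of toluene: nearer than the rule's estimate. The def2-SVP basis is too small for the bonds of oxidised sulfur. With the geometries unchanged, a better level, ωB97M-V/def2-TZVP, gives this step a gas-phase barrier of 25.0 kcal/mol.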